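`[Ru:2]<-1([Cl])(<-[CH:3](=[CH2:1]1)CSc1sc(nn1)-c1c(Cl)c(CC)nn1C)(<-[P](C1CCCCC1)(C1CCCCC1)C1CCCCC1)([Cl])=[CH:4]c1ccc(F)cc1`

The organic partner is an allyl sulfide, and its alkene carbons C3 and C1 are both attached to Ru2, as this step shows: `[Ru:2]<-1([Cl])(<-[CH:3](=[CH2:1]1)CSc1sc(nn1)-c1c(Cl)c(CC)nn1C)(<-[P](C1CCCCC1)(C1CCCCC1)C1CCCCC1)([Cl])=[CH:4]c1ccc(F)cc1>>[Ru:2]1([C@@H:3](CSc2sc(nn2)-c2n(C)nc(CC)c2Cl)[CH2:1][C@H:4]1c1ccc(cc1)F)([Cl])([Cl])<-[P](C1CCCCC1)(C1CCCCC1)C1CCCCC1`. The substituent on C3 ends in a thiadiazole ring, and that ring carries a pyrazole with a chlorine, an ethyl group and a methyl group on nitrogen. C1 is the terminal methylene carbon of the alkene. C4 is doubly bonded to Ru2 and carries a fluorophenyl group. An arrow shows a ligand atom that lends electrons to the metal, and arrows from neighbouring carbons stand for one side-on hold. At the start Ru2 carries tricyclohexylphosphine and two chloride ligands. The step is the closure of a four-membered ring from a ruthenium carbene and a bound alkene. In the drawing C4-C1 forms; the side-on hold of the alkene gives way to a bond from C3 to Ru2. In the end form Ru2, C3, C1 and C4 make up one ring, with the sulfide arm on C3 and the fluorophenyl group on C4, and the drawing assigns a configuration at both of these carbons. All three points were treated with paired spins, as a singlet. The source of both energies and geometries is a neural network potential, OrbMol v2; OrbMol v2 approximates ωB97M-V/def2-TZVPD, and a small network taught at that level on like steps corrected energies and geometries alike. The drawing gives no distances, and several questions stay open. How far has the new bond advanced at the top of the path? C4-C1 is 2.00 Å at the top and 1.57 Å at the finish. What becomes of the alkene link as the ring takes shape? C3-C1 passes from 1.37 Å at the outset to 1.43 Å at the top and to 1.59 Å at the finish. How do the bonds from the metal to the carbene carbon and to C3 respond? At the top Ru2-C4 reads 1.87 Å; it is 1.84 Å at the outset and 1.99 Å at the finish. Ru2-C3 passes from 2.09 Å at the top to 1.94 Å at the finish. How does the metal make room for the new ring? The angle C4-Ru2-C3 is 106° at the outset, 94° at the top and 87° at the finish. Does C1 stay apart from the metal once the ring exists? Ru2-C1 is 2.24 Å at the top and 2.21 Å at the finish; at the end C1 touches Ru2, although the drawing gives no bond. What does the passage cost, and which of the two minima lies lower? Gas-phase electronic energy is meant, counted from the starting form. The path runs through a saddle point 2.8 kcal/mol above the start. The barrier is that of a single starting conformer. The second minimum sits 1.1 kcal/mol below the first. The ring opens again over a return barrier of 3.9 kcal/mol. Zero-point energy is left out of the electronic energies. One barrier of the step, forward or back, lies near the method's error.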